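`Cl[C:1]([CH:7]=[CH2:5])=[CH2:4].C/[N:8]=[CH:3]/C1OCCO1`

What happens to the barrier of this ring closure between a diene and an imine when the chlorine on C1 is swapped for a formyl group?

Let us start with the drawing. The chloro member runs as `Cl[C:1]([CH:7]=[CH2:5])=[CH2:4].C/[N:8]=[CH:3]/C1OCCO1>>C[N:8]1[CH2:4][C:1](Cl)=[CH:7][CH2:5][C@H:3]1C1OCCO1`. Its diene `[CH2:5]=[CH:7][C:1](=[CH2:4])Cl` carries chlorine on C1, and the formyl member has the diene `[CH2:5]=[CH:7][C:1](=[CH2:4])C=O` with a formyl group on that same atom. Both meet the imine `C/[N:8]=[CH:3]/C1OCCO1`. In the drawn reaction C4-N8 forms and C5-C3 forms, so a ring of six atoms closes, while C1-C4, C5-C7 and C3-N8 drop to single bonds and C7-C1 rises to a double bond. C1 belongs to neither new bond, yet it is joined directly to C4. The change therefore sits next to a reacting atom.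

The forecaster reasoned that a formyl group on C1 would drain density from C4 and bring down the diene's empty orbital. It reasoned that the imine nitrogen would engage that electrophilic end well. The forecaster judged chlorine a weak and mixed group that would hardly shift the diene's orbitals. It thought that any donation from chlorine would direct nitrogen to the opposite end. The forecaster expected the formyl member to have the lower barrier, and it guessed how wide the gap would be.

What follows is electronic energy at ωB97M-V/def2-TZVP on geometries from B3LYP-D3(BJ)/def2-SVP in the gas phase, with each barrier counted from the separated molecules, wherever nothing else is named. Now the two barriers. The blind forecast that the formyl member would have the lower barrier holds: the barrier in electronic energy above the separated molecules at ωB97M-V/def2-TZVP//B3LYP-D3(BJ)/def2-SVP in the gas phase for the formyl member, 13.4 kcal/mol, is lower than that for the chloro member, 20.8 kcal/mol. Put as one difference, the barrier in electronic energy above the separated molecules at ωB97M-V/def2-TZVP//B3LYP-D3(BJ)/def2-SVP in the gas phase of the formyl member lies 7.4 kcal/mol below that of the chloro member. On the size of that difference, the blind forecast of 3.0 kcal/mol for the gap by which the formyl member would lie below the other, both barriers taken in electronic energy above the separated molecules at ωB97M-V/def2-TZVP//B3LYP-D3(BJ)/def2-SVP in the gas phase, came out 4.4 kcal/mol too small.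

Now look inside each transition state. The group stands on C1, next to C4. The next bond to ask about is C4-N8, and C4-N8 at the transition state of the formyl member, 1.92 Å, is shorter than that bond at the transition state of the chloro member, 2.03 Å. At the far end of the diene stands the other new bond, and C5-C3 at the transition state of the chloro member, 2.30 Å, is shorter than that bond at the transition state of the formyl member, 2.79 Å.

Next comes how far each bond has come, and the bond orders are of Wiberg's kind, in the IAO basis, at B3LYP-D3(BJ)/def2-SVP. C4-N8 is further along than C5-C3 at the transition state of the formyl member. Across the two forming bonds, the mean share of their change in bond order that the two forming bonds have made at the transition state of the chloro member, 38%, is larger than that at the transition state of the formyl member, 31%. On how evenly they form, the synchronicity at the transition state of the formyl member, 0.45, is smaller than that at the transition state of the chloro member, 0.86. As for the position on the path, the transition state is early in both members.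

At the end of the step, the reaction energy in electronic energy between the separate, relaxed molecules of the two sides at ωB97M-V/def2-TZVP//B3LYP-D3(BJ)/def2-SVP in the gas phase for the formyl member, -40.4 kcal/mol, is lower than that for the chloro member, -36.9 kcal/mol. For comparison, the barrier in electronic energy above the separated molecules at B3LYP-D3(BJ)/def2-SVP in the gas phase for the chloro member, 12.5 kcal/mol, is higher than that for the formyl member, 5.3 kcal/mol.

Does the C4-N8 distance at the transition state go along with the barrier in this pair?

In this pair the lower barrier in electronic energy above the separated molecules at ωB97M-V/def2-TZVP//B3LYP-D3(BJ)/def2-SVP in the gas phase goes with the shorter C4-N8 distance at the transition state.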